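`COC(=O)C[C:7]1=[C:5](Cl)[C:1](=[O:4])[C:3](=[O:10])[O:9]1`

The reactant is built on a five-membered ring with one ring oxygen and four ring carbons. In that ring, C7 carries a methylene group that leads to a methyl ester group, and C5 beside it carries chlorine. C7 and C5 are joined by the ring's drawn double bond. C1 and C3 are neighbouring carbonyl carbons with their oxygens O4 and O10, and the ring oxygen O9 links C3 back to C7. The step is drawn as `COC(=O)C[C:7]1=[C:5](Cl)[C:1](=[O:4])[C:3](=[O:10])[O:9]1>>COC(=O)C[C:7]([C:5](Cl)=[C:1]=[O:4])=[O:9].[C-:3]#[O+:10]`. The step drawn here, read from left to right, is a loss of carbon monoxide from a furan-2,3-dione to an alpha-oxoketene.

Read from the drawing, O9-C3 breaks and C3-C1 breaks, and these are the only two ring bonds lost. C3 leaves with O10 as carbon monoxide, and C3-O10 rises to a triple bond. In the remaining fragment, O9-C7 rises to a double bond, C5-C7 drops to a single bond, and C1-C5 rises to a double bond. The chlorine stays on C5 and the ester chain stays on C7.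

From these structures the forecaster expected O9-C3 to stretch first. It reasoned that heterolytic loosening of that bond would place positive character on C3, where O10 should stabilise it. Negative charge on O9 was expected to spread through C7 and C5 to O4. Chlorine and the ester-bearing chain were expected to disperse that charge further. The forecaster argued that loosening C3-C1 first would give an unstabilised carboxyl-type fragment with no comparable charge relief. So it expected O9-C3 to run clearly ahead, with C3-C1 giving way as the ketene developed. The forecaster pictured one continuous stage through a single transition state, with no hidden intermediate. It judged that this transition state would be central, since the ring would have to open appreciably before carbon monoxide could leave. The forecaster also named a barrier height from what it thought ring losses of carbon monoxide should need.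

The path itself can now be followed, and one convention comes first: unless something else is named, an energy here is an electronic energy at B3LYP-D3(BJ)/def2-SVP in the gas phase, and a barrier is counted from the minimum at the reactant end of the path. For the bonds, bond orders are Wiberg bond orders in the IAO basis. The atoms to watch along the path are C3 and its two ring neighbours, O9 and C1. At 24% of the stretch of the path in which the bonds change the electronic energy at B3LYP-D3(BJ)/def2-SVP in the gas phase is 21.0 kcal/mol above the minimum at the reactant end of the path, with O9-C3 at 1.85 Å (bond order 0.47), C3-C1 at 1.76 Å (0.69).

Next comes the top of the path. Where does the transition state lie, and what do the two bonds to C3 look like there? The transition state comes at 51% of the stretch of the path in which the bonds change. At 51% of the stretch of the path in which the bonds change the electronic energy at B3LYP-D3(BJ)/def2-SVP in the gas phase is 28.7 kcal/mol above the minimum at the reactant end of the path, with O9-C3 at 2.16 Å (bond order 0.19), C3-C1 at 2.13 Å (0.31). The climb to that point comes out as a barrier of 28.7 kcal/mol in electronic energy above the minimum at the reactant end of the path at B3LYP-D3(BJ)/def2-SVP in the gas phase. Beside it stands a barrier of 28.6 kcal/mol in electronic energy above the minimum at the reactant end of the path at ωB97M-V/def2-TZVP//B3LYP-D3(BJ)/def2-SVP in the gas phase. The blind forecast of 31.0 kcal/mol for the barrier in electronic energy above the minimum at the reactant end of the path at B3LYP-D3(BJ)/def2-SVP in the gas phase came out 2.3 kcal/mol too high.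

Do the two ring bonds change together or one after the other? At the transition state, O9-C3 is further along than C3-C1. Over the stretch as a whole, O9-C3 reaches half of its change at 23% of the stretch of the path in which the bonds change, and C3-C1 reaches half of its change at 42% of that stretch. The blind forecast that O9-C3 would change before C3-C1 along the path holds: along the path C3-C1 lags behind O9-C3. As for the location of the saddle point, the forecast that the transition state would be central does not hold: judged by how far the bond changes have come, the transition state is late. On the shape of the energy profile, the forecast that the path would run in one stage holds: the path runs in one stage.

How much of a link does C3 keep to O9 and to C1 beyond the saddle point? At 75% of the stretch of the path in which the bonds change the electronic energy at B3LYP-D3(BJ)/def2-SVP in the gas phase is 27.2 kcal/mol above the minimum at the reactant end of the path, with O9-C3 at 2.37 Å (bond order 0.10), C3-C1 at 2.45 Å (0.12). At 75% of that stretch the path is not yet at its end: the energy there lies 7.7 kcal/mol above the minimum at the product end of the path. The calculation gives a 19.5 kcal/mol reaction energy in electronic energy between the minima at the two ends of the path at B3LYP-D3(BJ)/def2-SVP in the gas phase.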